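The bonds to be made and broken carry their atom labels in the reaction as drawn: `COC(=O)[CH:7]=[N+:8]=[N-:2].CC[CH:6]=[S:9]>>CC[C@H:6]1[N:2]=[N:8][C@H:7](C(=O)OC)[S:9]1`. The step drawn here, read from left to right, is a 1,3-dipolar cycloaddition of a diazo compound to a thiocarbonyl group.

One reactant, `COC(=O)[CH:7]=[N+:8]=[N-:2]`, is methyl diazoacetate. Its carbon C7 bears one hydrogen and the methyl ester group and is joined by a double bond to N8, which is also bonded to the terminal nitrogen N2; the drawing places a formal positive charge on N8 and a formal negative charge on N2. The other reactant, `CC[CH:6]=[S:9]`, is propanethial, a thioaldehyde: its carbon C6 bears one hydrogen and an ethyl group and is joined by a double bond to S9. New on the product side are C7-S9, between the diazo carbon and sulfur, and N2-C6, between the terminal nitrogen and the thiocarbonyl carbon. C7-N8 drops to a single bond, and S9-C6 drops to a single bond. The product, `CC[C@H:6]1[N:2]=[N:8][C@H:7](C(=O)OC)[S:9]1`, is a neutral ring of five atoms, S9, C6, N2, N8 and C7 in that order, with a double bond between N2 and N8. C6 and C7 are stereocentres, each drawn with a defined configuration.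

The comparison is of electronic energies in the gas phase; one set of geometries, optimised at B3LYP-D3(BJ)/def2-SVP, serves both levels; reaction energies are differences between the separate, relaxed molecules of the two sides. This step's reaction energy is -25.4 kcal/mol at B3LYP-D3(BJ)/def2-SVP and -31.0 kcal/mol at ωB97M-V/def2-TZVP: a shift of -5.6 kcal/mol. In this class, with 71 steps counted, the shift has a median of -5.2 kcal/mol, eight of ten from -6.2 kcal/mol to -4.2 kcal/mol; this step is among those counted and lies inside that span. With a further step of this class in hand, the estimate of the reaction energy at ωB97M-V/def2-TZVP is the value at B3LYP-D3(BJ)/def2-SVP less 5.2 kcal/mol, give or take 1.0 kcal/mol, that span's farthest reach from its median; the margin is on the shift between the two levels alone, not on how accurate either level is. Applied to this step, the rule turns -25.4 kcal/mol into -30.6 kcal/mol (less 5.2 kcal/mol), where ωB97M-V/def2-TZVP gives -31.0 kcal/mol; 0.4 kcal/mol apart, inside the margin.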